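The forecaster was given the structures, the bonds that change, the level, the medium and the question, and it would have no number of the calculation to lean on. The step as drawn is `CO[c:6]1[cH:3][cH:8]o[cH:1]1.FC(F)[CH:4]=[O:9]>>CO[C:6]1=[CH:3][C@@H:8]2O[C@H:1]1[C@@H:4](C(F)F)[O:9]2`. As drawn, from left to right, this step is a hetero-Diels-Alder reaction of a diene with a heterodienophile. Here, partner A is `CO[c:6]1[cH:3][cH:8]o[cH:1]1`, which bears C1, C3, C6 and C8, and partner B is `[O:9]=[CH:4]C(F)F`, which bears C4 and O9.

In partner A the five-membered ring runs through C1, C6, C3, C8 and the ring oxygen, and the methoxy group stands on C6. Partner B carries its difluoromethyl group on C4, the carbon of the carbonyl group, whose oxygen is O9. Two bonds form, C1-C4 and C8-O9. In the drawn product C6-C3 rises to a double bond, and C4-O9 drops to a single bond. The path in question is the exo one, with a ring of six reacting atoms.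

The forecaster reasoned that the methoxy group would make C1 the nucleophilic end of the diene. It reasoned that the difluoromethyl group should make C4 a good electrophile, and that O9 would be the less reactive atom. The forecaster expected a saddle point with C1-C4 well on its way and with C8-O9 still long. It pictured the aldehyde approaching almost as in a nucleophilic addition, with the ring closure lagging. The forecaster reasoned that disrupting the five-membered ring and forcing a carbonyl group into this step should cost a lot. It argued that the push-pull pairing of the two partners should lower that cost. It expected an entropy penalty for bringing two molecules together to add to the free energy. The forecaster judged these factors against one another to reach its figure for the barrier. The forecaster concluded that the transition state would be central in progress.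

The calculation connects the two sides through a saddle point with a single imaginary frequency of 367i cm-1. As a yardstick for the two new bonds, the closed structure has C1-C4 measuring 1.57 Å at the product end of the path and C8-O9 measuring 1.46 Å. At the saddle point the optimised geometry has C1-C4 measuring 1.81 Å at the transition state. The forecast of 2.02 Å for C1-C4 was 0.21 Å too long. The oxygen end of the new ring comes next, with C8-O9 measuring 2.15 Å. The forecast of 2.60 Å for C8-O9 was 0.45 Å too long. Turning to the motion across the saddle point, C1-C4 makes up 52% of the stretching of the two forming bonds in the imaginary mode, and C8-O9 makes up 48% of the stretching of the two forming bonds in the imaginary mode.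

How far have the two bonds come? For this question, the bond orders are of Wiberg's kind, in the IAO basis and the charges are IAO charges, at B3LYP-D3(BJ)/def2-SVP. The saddle point has C1-C4 with a bond order of 0.62 at the transition state and C8-O9 with a bond order of 0.30. C1-C4 has made 65% of its change in bond order, and C8-O9 has made 32% of its change in bond order. The two forming bonds have made 49% of their change in bond order on average. The blind forecast that the transition state would be central holds: the saddle point is central. The path runs in one stage, and along the path C1-C4 changes before C8-O9.

What remains is the cost of reaching this structure. Energies are given in free energy (low modes after Grimme, 1 M) at ωB97M-V/def2-TZVP//B3LYP-D3(BJ)/def2-SVP in the gas phase and a barrier is counted from the separated molecules, unless something else is named. A first view separates the shape of each partner from their contact. The 25.3 kcal/mol of electronic energy to distort partner A, the 20.4 kcal/mol of electronic energy to distort partner B and the electronic interaction energy of -36.3 kcal/mol between them add up to the barrier of 9.4 kcal/mol in electronic energy above the separated molecules at B3LYP-D3(BJ)/def2-SVP in the gas phase. Between the frontier orbitals of the two partners, the gap from the HOMO of partner B to the LUMO of partner A at B3LYP-D3(BJ)/def2-SVP, 8.1 eV, is larger than the gap from the HOMO of partner A to the LUMO of partner B at B3LYP-D3(BJ)/def2-SVP, 3.8 eV. The two sides of the step stand apart by a 4.9 kcal/mol reaction energy between the separate, relaxed molecules of the two sides, in free energy (low modes after Grimme, 1 M) at ωB97M-V/def2-TZVP//B3LYP-D3(BJ)/def2-SVP in the gas phase. The climb itself comes out as a 25.7 kcal/mol barrier above the separated molecules, in free energy (low modes after Grimme, 1 M) at ωB97M-V/def2-TZVP//B3LYP-D3(BJ)/def2-SVP in the gas phase. The blind forecast of 27.0 kcal/mol for the barrier in free energy (low modes after Grimme, 1 M) above the separated molecules at ωB97M-V/def2-TZVP//B3LYP-D3(BJ)/def2-SVP in the gas phase was 1.3 kcal/mol too high, which counts as a hit.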